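`C[NH:6][NH:2][CH:9](N)[CH:8](N)N`

A: Start with the groups around the reacting atoms. N6 carries a methyl group and a hydrogen, H6, and it is bonded to N2. N2 is bonded to C9, which bears one amino group. C9 is bonded to C8, which bears two amino groups.

B: Then write the step out.

A: As drawn, it is `C[NH:6][NH:2][CH:9](N)[CH:8](N)N>>C/[N:6]=[NH+:2]/[CH-:9]N.N[CH2:8]N`.

B: What has to change on the way from left to right?

A: H6 leaves N6 and ends up on C8. N6-H6 breaks, C8-H6 forms, and C9-C8 breaks. One molecule becomes two. The fragment holding N6, N2 and C9 is drawn with a formal plus on N2 and a formal minus on C9. The other fragment holds C8 with its two amino groups.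

B: Where was the saddle point located?

A: The saddle point and the minima on both sides were optimised at B3LYP-D3(BJ)/def2-SVP, in gas phase. Three further levels are single points on those structures: B3LYP/def2-SVP, M06-2X/def2-TZVP and ωB97M-V/def2-TZVP.

B: So the questions are these. How far does the barrier of this step differ from level to level, and in which direction? How high is it at each level? And how far apart do the two ends of the path lie?

A: One convention comes ahead of any number. What follows is electronic energy at B3LYP-D3(BJ)/def2-SVP in the gas phase wherever nothing else is named, with each barrier counted from the minimum at the reactant end of the path.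

B: Take the level that keeps the basis set of the optimisation.

A: Going from B3LYP-D3(BJ)/def2-SVP to B3LYP/def2-SVP//B3LYP-D3(BJ)/def2-SVP, in electronic energy in the gas phase, moves the barrier, counted from the minimum at the reactant end of the path, by 0.4 kcal/mol, which counts as about the same.

B: Now the two levels with the other basis set, beginning with M06-2X/def2-TZVP.

A: Going from B3LYP-D3(BJ)/def2-SVP to M06-2X/def2-TZVP//B3LYP-D3(BJ)/def2-SVP, in electronic energy in the gas phase, raises the barrier, counted from the minimum at the reactant end of the path, by 8.3 kcal/mol.

B: And ωB97M-V/def2-TZVP?

A: Going from B3LYP-D3(BJ)/def2-SVP to ωB97M-V/def2-TZVP//B3LYP-D3(BJ)/def2-SVP, in electronic energy in the gas phase, raises the barrier, counted from the minimum at the reactant end of the path, by 9.0 kcal/mol.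

B: Those are the shifts. What are the barriers themselves?

A: With the saddle point and the minima on both sides kept as optimised at B3LYP-D3(BJ)/def2-SVP, the barrier in electronic energy above the minimum at the reactant end of the path in the gas phase comes to 55.6 kcal/mol at B3LYP-D3(BJ)/def2-SVP, 56.0 kcal/mol at B3LYP/def2-SVP, 63.9 kcal/mol at M06-2X/def2-TZVP and 64.6 kcal/mol at ωB97M-V/def2-TZVP.

B: Now the two ends of the path, taken level by level.

A: The optimisation level itself gives a reaction energy in electronic energy between the minima at the two ends of the path at B3LYP-D3(BJ)/def2-SVP in the gas phase that comes to 25.1 kcal/mol. Beside it stands a reaction energy in electronic energy between the minima at the two ends of the path at B3LYP/def2-SVP//B3LYP-D3(BJ)/def2-SVP in the gas phase that comes to 23.8 kcal/mol. Next comes a reaction energy in electronic energy between the minima at the two ends of the path at M06-2X/def2-TZVP//B3LYP-D3(BJ)/def2-SVP in the gas phase that comes to 31.1 kcal/mol, and then a reaction energy in electronic energy between the minima at the two ends of the path at ωB97M-V/def2-TZVP//B3LYP-D3(BJ)/def2-SVP in the gas phase that comes to 32.3 kcal/mol.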